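Let us start by drawing the two partners on the board. The first is `c1ccc([C:1]#[N+:8][S-:3])cc1`. A phenyl ring sits on C1, C1 is triply bonded to N8, and N8 is joined to S3. As drawn, N8 has a formal positive charge and S3 a formal negative one, and the phenyl ring is the only substituent on this chain of three atoms. The second partner is `COC(OC)[C:6]#[CH:9]`. Here C6 and C9 share a triple bond. C6 carries the dimethoxymethyl group, two methoxy groups on one carbon, and C9 carries nothing but its hydrogen.

We have two ends on one molecule and two ends on the other, and that gives us a fork. Two bonds form on each branch. On the substituted carbon at carbon path, `c1ccc([C:1]#[N+:8][S-:3])cc1.COC(OC)[C:6]#[CH:9]>>COC(OC)[c:6]1[c:1](-c2ccccc2)[n:8][s:3][cH:9]1`, C1-C6 and S3-C9 form, and we arrive at `COC(OC)c1csnc1-c1ccccc1`. On the substituted carbon at sulfur path, `c1ccc([C:1]#[N+:8][S-:3])cc1.COC(OC)[C:6]#[CH:9]>>COC(OC)[c:6]1[s:3][n:8][c:1](-c2ccccc2)[cH:9]1`, C1-C9 and S3-C6 form, and we arrive at `COC(OC)c1cc(-c2ccccc2)ns1`. Each product is a five-membered ring of three carbons, one nitrogen and one sulfur. We can see that the two rings hold the same atoms and differ in the order of their substituents around the ring.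

What would one expect from the structures alone? Here we can follow the reasoning of a forecaster who saw no numbers. The forecaster reasoned that S3 should be the soft end with the large coefficient, and that C9 should carry the larger coefficient in the filled orbital of the alkyne. Pairing S3 with C6 and C1 with C9 should then suit those coefficients. The forecaster thought that the phenyl ring on C1 and the dimethoxymethyl group on C6 would press on each other across a forming C1-C6 bond. The forecaster argued that a long bond to sulfur would tolerate a neighbouring group with ease. The forecaster judged that the dimethoxymethyl group would polarise the alkyne only weakly, and that the gap between the paths would stay mild for that reason. The forecaster expected that the substituted carbon at sulfur path would have the lower barrier.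

Unless something else is named, an energy here is an electronic energy at ωB97M-V/def2-TZVP on geometries from B3LYP-D3(BJ)/def2-SVP in the gas phase and a barrier is counted from the separated molecules. The blind forecast that the substituted carbon at sulfur path would have the lower barrier does not hold: the barrier in electronic energy above the separated molecules at ωB97M-V/def2-TZVP//B3LYP-D3(BJ)/def2-SVP in the gas phase on the substituted carbon at sulfur path, 10.0 kcal/mol, is higher than that on the substituted carbon at carbon path, 8.3 kcal/mol. As to the size of the gap, the blind forecast of 2.0 kcal/mol for the gap by which the substituted carbon at sulfur path would lie below the other, both barriers taken in electronic energy above the separated molecules at ωB97M-V/def2-TZVP//B3LYP-D3(BJ)/def2-SVP in the gas phase, came out 3.7 kcal/mol too large.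

In the calculation, the barrier in electronic energy above the separated molecules at ωB97M-V/def2-TZVP//B3LYP-D3(BJ)/def2-SVP in the gas phase of the substituted carbon at sulfur path lies 1.7 kcal/mol above that of the substituted carbon at carbon path, and the substituted carbon at carbon path is favoured over the substituted carbon at sulfur path, of the paths computed.

Now we can look inside the two transition states. The charges are IAO charges and the bond orders are of Wiberg's kind, in the IAO basis, at B3LYP-D3(BJ)/def2-SVP. We take the bonds we drew for each branch in turn. S3-C9 and C1-C6 are about equally far along at the transition state of the substituted carbon at carbon path. On the other branch, at the transition state of the substituted carbon at sulfur path, C1-C9 and S3-C6 are about equally far along. The transition state is early in both paths. Setting the two side by side, the two paths are about the same in the mean share of their change in bond order that the two forming bonds have made, the charge on C1, the charge on S3 and the synchronicity, all at the transition state.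

The two drawings part at the alkyne carbons, each of which meets a different partner on the two branches. The optimised structures have C6 with a charge of -0.10 e at the transition state of the substituted carbon at carbon path, beside C9 with a charge of -0.20 e. Across the fork we find C9 with a charge of -0.25 e at the transition state of the substituted carbon at sulfur path, beside C6 with a charge of -0.05 e.

Let us move along to the two rings at the far end of the paths. For these products, the reaction energy in electronic energy between the separate, relaxed molecules of the two sides at ωB97M-V/def2-TZVP//B3LYP-D3(BJ)/def2-SVP in the gas phase on the substituted carbon at sulfur path, -90.3 kcal/mol, is lower than that on the substituted carbon at carbon path, -88.6 kcal/mol.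

Last, we go back to the barriers once more: the barrier in electronic energy above the separated molecules at B3LYP-D3(BJ)/def2-SVP in the gas phase on the substituted carbon at sulfur path, 6.0 kcal/mol, is higher than that on the substituted carbon at carbon path, 4.4 kcal/mol.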